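Student: How high is the barrier for this step, and is that one number or several?

Tutor: Take the structures as drawn: `O=C(Nc1cc(N)c2nc(-c3ccccc3)c[n:3]c2c1)OC.C[CH2:7][Br:5]>>c1cc(-c2c[n+:3]([CH2:7]C)c3cc(NC(=O)OC)cc(N)c3n2)ccc1.[Br-:5]`. In the substrate, N3 is a ring nitrogen bonded to two ring carbons: one carries a hydrogen, and the other is a fusion carbon shared with the benzene ring. The phenyl group stands on the ring carbon beyond the hydrogen-bearing one. The amino group and the methyl carbamate group sit on the benzene ring. In the bromoethane, C7 carries a methyl group, two hydrogens and Br5. In the product, N3 bears the ethyl group and a formal positive charge, and Br5 stands alone as bromide with a negative charge. N3-C7 forms and C7-Br5 breaks. The change drawn is an SN2 attack on an alkyl halide by a pyridine-type nitrogen.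

How high is the saddle point between these pictures? Does its height depend on the kind of energy? And from where is it counted?

We need one convention to begin with: barriers count from the isolated molecules, in gas-phase electronic energy, unless noted. The source of the coordinates and energies is the neural network potential OrbMol v2. For the saddle point of this step, the computation gives a barrier of 28.5 kcal/mol, in electronic energy, above the separated molecules. The path was followed from one starting conformer.

Now the kind of energy. Treating low modes after Grimme means that each vibration's entropy lies between that of a harmonic oscillator and that of a free rotor, the softer the vibration, the closer to the rotor, while zero-point energy and enthalpy stay harmonic. With that treatment, on the scale of free energy (low modes treated after Grimme, 1 atm and 298 K), the barrier counted from the separated molecules is 13.5 kcal/mol above its value in electronic energy. The count then comes to a barrier of 42.0 kcal/mol, in free energy, above the isolated molecules.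

Next, the zero of the count. Two partners offer two choices: the molecules apart, or the pair they form. Counting from the two partners' complex instead of the separated molecules adds 3.3 kcal/mol to the electronic barrier. Here the calculation places a barrier of 31.8 kcal/mol, in electronic energy, above the two partners' complex. Its counterpart is a barrier of 34.1 kcal/mol, in free energy, above the partners' complex. The potential was trained to match ωB97M-V with def2-TZVPD.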